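In `COC[C@H:9]([CH:2]=[CH2:7])[O:8][C:4](C)=[CH2:6]` the carbon C9 carries three things: a methoxymethyl group, the vinyl unit C2-C7 and the ether oxygen O8. That oxygen is bonded on its other side to C4, which bears a methyl group and the terminal methylene C6. Two methylene ends, C6 and C7, thus stand at the two ends of a chain of six atoms.

Which bonds must change to reach `COC/[CH:9]=[CH:2]\[CH2:7][CH2:6][C:4](C)=[O:8]`? C6-C7 forms and O8-C9 breaks. C4-O8 rises to a double bond, as does C9-C2. C6-C4 drops to a single bond, and so does C2-C7. At the saddle point the reacting atoms form a ring of six atoms, in the boat shape.

How high is the climb, and how does the figure depend on the way it is quoted? A convention comes before any number: the level is ωB97M-V/def2-TZVP//B3LYP-D3(BJ)/def2-SVP in the gas phase and the energies are given in electronic energy, unless something else is named; a barrier is counted from the reactant at its lowest located minimum.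

What does the bare electronic energy give? The saddle point stands as a 36.2 kcal/mol barrier in electronic energy above the reactant at its lowest located minimum at ωB97M-V/def2-TZVP//B3LYP-D3(BJ)/def2-SVP in the gas phase.

What happens once the vibrations are counted in? With the zero-point term the calculation finds a 35.2 kcal/mol barrier in electronic energy with zero-point energy above the reactant at its lowest located minimum at ωB97M-V/def2-TZVP//B3LYP-D3(BJ)/def2-SVP in the gas phase.

The enthalpy of activation is the difference in enthalpy between the saddle point and the reactant, that is, the electronic energy with zero-point and thermal terms added on both sides. For this step it comes out as a 34.7 kcal/mol barrier in enthalpy above the reactant at its lowest located minimum at ωB97M-V/def2-TZVP//B3LYP-D3(BJ)/def2-SVP in the gas phase.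

And the free energy? The harmonic treatment yields a 36.2 kcal/mol barrier in free energy (harmonic, 1 atm) above the reactant at its lowest located minimum at ωB97M-V/def2-TZVP//B3LYP-D3(BJ)/def2-SVP in the gas phase.

Does the handling of the low modes matter? Treated after Grimme, they leave a 35.9 kcal/mol barrier in free energy (low modes after Grimme, 1 atm) above the reactant at its lowest located minimum at ωB97M-V/def2-TZVP//B3LYP-D3(BJ)/def2-SVP in the gas phase.

Does the standard state matter? At the other standard state the result is a 35.9 kcal/mol barrier in free energy (low modes after Grimme, 1 M) above the reactant at its lowest located minimum at ωB97M-V/def2-TZVP//B3LYP-D3(BJ)/def2-SVP in the gas phase.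

What do other levels make of the same geometries? Side by side, the barrier in electronic energy above the reactant at its lowest located minimum in the gas phase, always with the saddle point and the minima on both sides as optimised at B3LYP-D3(BJ)/def2-SVP, comes to 29.6 kcal/mol at B3LYP-D3(BJ)/def2-SVP, 37.3 kcal/mol at M06-2X/def2-TZVP, 32.9 kcal/mol at PBE0-D3(BJ)/def2-SVP, 31.7 kcal/mol at PBE0-D3(BJ)/def2-TZVP and 36.2 kcal/mol at ωB97M-V/def2-TZVP.

How do these stand against the geometry's own level? For one functional, in electronic energy in the gas phase, the change from B3LYP-D3(BJ)/def2-SVP to M06-2X/def2-TZVP//B3LYP-D3(BJ)/def2-SVP raises the barrier, counted from the reactant at its lowest located minimum, by 7.7 kcal/mol. For another, in electronic energy in the gas phase, the change from B3LYP-D3(BJ)/def2-SVP to PBE0-D3(BJ)/def2-SVP//B3LYP-D3(BJ)/def2-SVP raises the barrier, counted from the reactant at its lowest located minimum, by 3.3 kcal/mol. With the same functional and the other basis, in electronic energy in the gas phase, the change from B3LYP-D3(BJ)/def2-SVP to PBE0-D3(BJ)/def2-TZVP//B3LYP-D3(BJ)/def2-SVP raises the barrier, counted from the reactant at its lowest located minimum, by 2.1 kcal/mol.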